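`COC(=O)[C:4]1=[C:2](N(C)C(C)=O)[N:3](C)[C:7](=[O:9])[C:6]1=[O:1]>>COC(=O)[C:4](/[C:2](N(C)C(C)=O)=[N:3]/C)=[C:6]=[O:1].[C-:7]#[O+:9]`

`COC(=O)[C:4]1=[C:2](c2ccccc2F)[N:3](C)[C:7](=[O:9])[C:6]1=[O:1]>>COC(=O)[C:4](/[C:2](c1ccccc1F)=[N:3]/C)=[C:6]=[O:1].[C-:7]#[O+:9]`

Read from left to right, both reactions drawn here are of one class: each is a loss of carbon monoxide from a pyrrole-2,3-dione to an imidoylketene.

Same in both reactions: a five-membered ring of four carbons and one nitrogen, with two neighbouring carbonyl groups and a double bond between the other two ring carbons. Going round by labels, the ring runs C2, N3, C7, C6, C4 and back to C2. N3 carries a methyl group, C4 a methyl ester group, C7 the carbonyl oxygen O9 and C6 the carbonyl oxygen O1.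

The reacting atoms are the same in the acetyl(methyl)amino member and the 2-fluorophenyl member. Two bonds break, N3-C7 and C7-C6, and C7 leaves the ring with O9 on it. What remains of the ring is an open chain of N3, C2, C4 and C6. In this chain N3-C2 rises to a double bond, C4-C2 drops to a single bond and C6-C4 rises to a double bond; in the departing carbon monoxide C7-O9 rises to a triple bond.

The one change is the group on C2. In the acetyl(methyl)amino member, C2 carries a nitrogen bearing a methyl group and an acetyl group. In the 2-fluorophenyl member, C2 carries a benzene ring, with fluorine on the ring position beside the point of attachment. Either way the group sits directly on C2, whose bonds to N3 and C4 both change order, and C2 is bonded to N3, an end of the breaking bond N3-C7.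

Each member gives two products: carbon monoxide from C7 and O9, and an open-chain imidoylketene in which C4, C6 and O1 make up the ketene end, with the ester group on C4, the methyl group on N3 and the varied group on C2.

Which barrier is the lower is said only for gaps over 1.0 kcal/mol; the barriers are given in electronic energy, all of them at B3LYP-D3(BJ)/def2-SVP; both members' barriers are counted from the reactant at its lowest located minimum; the energies in both media rest on the geometries optimised in the gas phase.

In the gas phase the barrier is 44.1 kcal/mol for the acetyl(methyl)amino member and 45.4 kcal/mol for the 2-fluorophenyl member; between the two lies a gap of 1.3 kcal/mol, the acetyl(methyl)amino member being the lower.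

In a conductor-like polarizable continuum model of toluene one finds a barrier of 47.1 kcal/mol for the acetyl(methyl)amino member and of 48.7 kcal/mol for the 2-fluorophenyl member; between the two lies a gap of 1.6 kcal/mol, the acetyl(methyl)amino member being the lower.

From the gas phase to the conductor-like model of toluene the acetyl(methyl)amino member's barrier moves by +3.0 kcal/mol and the 2-fluorophenyl member's by +3.3 kcal/mol; the gap, the 2-fluorophenyl member's barrier less the acetyl(methyl)amino member's, goes from +1.3 kcal/mol to +1.6 kcal/mol: a move of 0.3 kcal/mol.

With 202 pairs of 139 reactions of this class counted, a barrier's move has a median size of 2.7 kcal/mol, a gap's move one of 0.4 kcal/mol, and eight of ten gaps move by no more than 0.9 kcal/mol; where the gap is called in the gas phase, in 139 pairs, the order holds in the conductor-like model of toluene in 134, turns in none and is too close to call in 5; this pair is among those counted.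

Where a further pair of the class comes in, the gap in the conductor-like model of toluene is estimated as the gap in the gas phase, plus or minus 0.9 kcal/mol in eight cases of ten; against a gap's 0.4 kcal/mol, a barrier's own median move is 2.7 kcal/mol: twice as much or more; these numbers leave aside how near the continuum model comes to the truth.

This pair's gap moves by 0.3 kcal/mol, within the allowance of 0.9 kcal/mol; the order of the two holds, with the acetyl(methyl)amino member the lower in the gas phase as in the conductor-like model of toluene.

How often such an estimate holds was counted on some computed cases of the class; for further cases it may hold less often.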